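At the reactant end of the path lies a single anion, and the whole change is written `C[C:8](=O)[O:3][N-:1][C:4](=[O:9])[C:7]1(C#N)CCC1>>C[C:8](=O)[O-:3].N#C[C:7]1([N:1]=[C:4]=[O:9])CCC1`. As drawn, from left to right, this step is a Lossen rearrangement of an O-acyl hydroxamate anion to an isocyanate and a carboxylate ion. In the reactant the formal negative charge is on N1. N1 is bonded to two atoms: O3, which carries the acyl carbon C8, and C4, the carbonyl carbon with its double bond to O9. C4 is in turn bonded to C7, a quaternary ring carbon that also bears the cyano group. The ring has four members, and it appears on both sides of the arrow.

Comparing the two sides of the arrow, three bonds must be reckoned with: C7-N1 forms, C7-C4 breaks and N1-O3 breaks. C4-N1 rises to a double bond. O3 leaves with C8 as the carboxylate ion, which holds the one formal charge on the product side. In the isocyanate, N1 is bonded to C7 and C4, and the cyano group is still on C7. C7 thus exchanges C4 for N1 as a neighbour, and N1 exchanges O3 for C7.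

The drawings leave open where the transition state lies, how high it stands and in what sequence these bonds change. Those matters call for computed energies and bond orders. Here the level is B3LYP-D3(BJ)/ma-def2-SVP (with p functions on hydrogen) in a conductor-like polarizable continuum model of water, energies are told in electronic energy and a barrier is measured from the minimum at the reactant end of the path, save where something else is named; the geometries were optimised in that medium too. For the bonds, by bond order is meant the Wiberg bond order in the IAO basis, by charge the IAO charge.

Where on the path does the transition state lie? The transition state is reached at 42% of the stretch of the path in which the bonds change. The atoms to look at there are C7, C4, N1 and O3. 42% into the stretch of the path in which the bonds change, the electronic energy at B3LYP-D3(BJ)/ma-def2-SVP (with p functions on hydrogen) in a conductor-like polarizable continuum model of water stands at 30.0 kcal/mol above the minimum at the reactant end of the path; C7-N1 is 2.08 Å long (bond order 0.28), C7-C4 is 1.84 Å long (0.45), N1-O3 is 2.10 Å long (0.28). How far have the three bonds come there? At the transition state the three forming and breaking bonds stand, on average, at 49% of their change in bond order; under 40% counts as early and over 60% as late, so it is central; the per cent of the stretch measures something else, the place on the way. And how do they stand bond by bond? At the transition state, N1-O3 is further along than C7-C4, and at the transition state, C7-N1 is less advanced than C7-C4.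

How high is the barrier? The calculation puts the climb at a barrier of 30.0 kcal/mol in electronic energy above the minimum at the reactant end of the path at B3LYP-D3(BJ)/ma-def2-SVP (with p functions on hydrogen) in a conductor-like polarizable continuum model of water. Beside it stands a barrier of 34.7 kcal/mol in electronic energy above the minimum at the reactant end of the path at ωB97M-V/def2-TZVP//B3LYP-D3(BJ)/ma-def2-SVP (with p functions on hydrogen) in a conductor-like polarizable continuum model of water.

Do the bonds change together or one after the other? Along the path C7-N1 lags behind N1-O3. Each bond has its own mark on the stretch: N1-O3 has made half of its change by 32% of the stretch of the path in which the bonds change, C7-C4 has made half of its change by 41% of that stretch, and C7-N1 has made half of its change by 58% of that stretch. Along the path the bonds change in one stage.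

The bond to look at next is C7-N1, the new link between the ring and N1. 97% into the stretch of the path in which the bonds change, the electronic energy at B3LYP-D3(BJ)/ma-def2-SVP (with p functions on hydrogen) in a conductor-like polarizable continuum model of water stands at 9.1 kcal/mol below the minimum at the reactant end of the path; C7-N1 is 1.50 Å long (bond order 0.88), C7-C4 is 2.14 Å long (0.05), N1-O3 is 2.66 Å long (0.01). The point at 97% of that stretch is not the path's end: its energy stands 19.6 kcal/mol above the minimum at the product end of the path. The step has a -28.7 kcal/mol reaction energy in electronic energy between the minima at the two ends of the path at B3LYP-D3(BJ)/ma-def2-SVP (with p functions on hydrogen) in a conductor-like polarizable continuum model of water.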